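Student: How high is the barrier when `CC(=O)C#[N+][O-]` adds to `C#C[Si](C)(C)C`, and from where is it counted?

Tutor: Start with the structures as drawn. In `CC(=O)[C:9]#[N+:6][O-:1]` the carbon C9 carries an acetyl group and is joined through N6 to the oxygen O1, which bears the formal negative charge. In `C[Si](C)(C)[C:7]#[CH:4]` the carbon C7 carries a trimethylsilyl group, while C4 carries only a hydrogen. Two bonds form, C9-C4 and O1-C7, and the reacting atoms make a ring of five atoms at the transition state. The product is `CC(=O)c1cc([Si](C)(C)C)on1`.

The forecaster reasoned that additions of this kind would pass over early transition states with low barriers. It reasoned that the acetyl group on the dipole should lower the dipole's empty orbital, so that the barrier should lie near the low end of its class. For the reaction energy the forecaster expected a strongly negative value, because it pictured two pi bonds traded for two sigma bonds as the five-membered ring closes.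

Now the numbers need a convention: energies are given in electronic energy at ωB97M-V/def2-TZVP//B3LYP-D3(BJ)/def2-SVP in the gas phase, unless something else is named, and a barrier is counted from the separated molecules. For the climb to the saddle point the calculation finds a barrier of 7.4 kcal/mol in electronic energy above the separated molecules at ωB97M-V/def2-TZVP//B3LYP-D3(BJ)/def2-SVP in the gas phase. On that height, the blind forecast of 11.0 kcal/mol for the barrier in electronic energy above the separated molecules at ωB97M-V/def2-TZVP//B3LYP-D3(BJ)/def2-SVP in the gas phase came out 3.6 kcal/mol too high. Across the whole step there is a reaction energy of -82.5 kcal/mol in electronic energy between the separate, relaxed molecules of the two sides at ωB97M-V/def2-TZVP//B3LYP-D3(BJ)/def2-SVP in the gas phase. The blind forecast of -64.0 kcal/mol for the reaction energy in electronic energy between the separate, relaxed molecules of the two sides at ωB97M-V/def2-TZVP//B3LYP-D3(BJ)/def2-SVP in the gas phase came out 18.5 kcal/mol too high.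

Your second question concerns the starting point. The two partners form a complex on their way to the saddle point, and counting from it yields a barrier of 12.4 kcal/mol in electronic energy above the complex of the two partners at ωB97M-V/def2-TZVP//B3LYP-D3(BJ)/def2-SVP in the gas phase.

Next, the level of theory: keeping the structures of the saddle point and of the minima on both sides as B3LYP-D3(BJ)/def2-SVP gave them, the barrier in electronic energy above the separated molecules in the gas phase is 1.5 kcal/mol at B3LYP-D3(BJ)/def2-SVP, 4.6 kcal/mol at PBE0-D3(BJ)/def2-TZVP, 6.4 kcal/mol at ωB97X-D/def2-SVP and 7.4 kcal/mol at ωB97M-V/def2-TZVP. Against the level of the geometry, going from B3LYP-D3(BJ)/def2-SVP to PBE0-D3(BJ)/def2-TZVP//B3LYP-D3(BJ)/def2-SVP, in electronic energy in the gas phase, raises the barrier, counted from the separated molecules, by 3.1 kcal/mol. Likewise, going from B3LYP-D3(BJ)/def2-SVP to ωB97X-D/def2-SVP//B3LYP-D3(BJ)/def2-SVP, in electronic energy in the gas phase, raises the barrier, counted from the separated molecules, by 4.9 kcal/mol.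

Finally the medium. For toluene, going from the gas phase to the SMD (solvation model based on density) continuum model of toluene at B3LYP-D3(BJ)/def2-SVP, in electronic energy, raises the barrier, counted from the separated molecules, by 2.0 kcal/mol. For acetonitrile, going from the gas phase to the SMD (solvation model based on density) continuum model of acetonitrile at B3LYP-D3(BJ)/def2-SVP, in electronic energy, raises the barrier, counted from the separated molecules, by 2.9 kcal/mol.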